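What has to give way in this step, and at what price? Here is the drawing: `C1(/C(C(c2c(cccc2)[C@]1(CCC(C)(C)C)C)=O)=C1\N(c2c(C(=C1)C(=O)NC)cc(cc2)NS(=O)(C)=O)[C:5]([O:7][C:8]([CH3:3])(C)C)=[O:6])=O>>O=C1[C@](C)(CCC(C)(C)C)c2ccccc2C(=O)/C1=C1/N([C:5](=[O:7])[OH:6])c2c(cc(cc2)NS(=O)(C)=O)C(=C1)C(=O)NC.[C:8](C)(C)=[CH2:3]`.

The drawing shows a loss of isobutene from a tert-butyl carbamate.

I read the atoms one by one. C5 is the carbonyl carbon. It sits on the ring nitrogen and carries O6 and O7. O7 links C5 to C8. C8 carries two methyl groups and C3, a third methyl carbon, which holds H3. On the right of the arrow, C5 bears a hydroxyl group through O6. C8 and C3 sit in a separate molecule, the alkene.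

Now I list the changes. One bond forms: O6-H3. Two bonds break: O7-C8 and C3-H3. H3 changes partners, from C3 to O6. C5-O6 turns into a single bond. C5-O7 turns into a double bond. C8-C3 turns into a double bond. All of this belongs to one elementary step, so one saddle point has to carry every one of these changes.

So I ask about that one structure. How long are the three bonds there? I need reference values beside them. The calculation shows C3-H3 at 1.09 Å in the path's first minimum, next to O7-C8 at 1.47 Å at the path's reactant end. The hydroxyl group of the product has O6-H3 at 0.98 Å at the path's product end. The saddle point shows lengths of 1.49 Å for O6-H3 and 2.38 Å for O7-C8 and 1.22 Å for C3-H3 in the transition structure.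

Lengths are one view. Bond orders are the other. One note here: Wiberg bond orders were taken from GFN2-xTB. What do the two bonds around H3 look like? The transition state carries O6-H3 with a bond order of 0.23 in the transition state and C3-H3 with a bond order of 0.58. And the carbon-oxygen bond that breaks? I find O7-C8 with a bond order of 0.10. What about the two bonds at C5? The computed structure has C5-O6 with a bond order of 1.46 and C5-O7 with a bond order of 1.56. The alkene bond remains, and for it I read C8-C3 with a bond order of 1.36.

Now the price.

The origin of both geometries and energies is OrbMol v2, which is a neural network potential. The potential stands in for ωB97M-V with def2-TZVPD. Electronic energies were corrected by a small network trained on similar steps at the potential's target DFT level. One convention applies: gas-phase free energy (Grimme's treatment of low modes, 1 atm and 298 K) is meant, measured from the minimum on the reactant side. This step costs an activation barrier of 33.8 kcal/mol. Where do the two products stand? They come with a reaction energy of 8.7 kcal/mol, from start to end of the path, the products lying together as one complex. A single starting conformer lies behind the barrier. The thermal terms stem from the potential without the correction.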